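`C[BH-:1](C)[N+:3](C1CC1)=[CH2:5]`

Boron B1 in the starting adduct carries two methyl groups and the hydrogen H1, and it is bonded to N3; N3 carries a cyclopropyl group and a double bond to the methylene end C5. The step as drawn is `C[BH-:1](C)[N+:3](C1CC1)=[CH2:5]>>C[B:1](C)[N:3](C1CC1)[CH3:5]`. As drawn, from left to right, this step is a hydride shift from boron to carbon in the Lewis adduct of a borane and an imine. The step starts from the Lewis adduct of the borane and the imine, and the B-N bond stays; the saddle point and the path are computed here for that adduct alone, in the gas phase. In the drawing B1 has a formal negative charge and N3 a formal positive charge. H1 moves from B1 over to C5, which sits two bonds away from boron along the chain through N3. The B1-H1 bond breaks and the H1-C5 bond forms. C5-N3 drops to a single bond. The product `C[B:1](C)[N:3]([CH3:5])C1CC1` is a neutral molecule: C5 is now a new methyl group on N3, and B1 is a three-coordinate boron. The geometries come from B3LYP-D3(BJ)/def2-SVP; the barriers, electronic energies in the gas phase, count from the reactant at its lowest located minimum. This step's barrier reads 27.7 kcal/mol at B3LYP-D3(BJ)/def2-SVP and 27.0 kcal/mol at ωB97M-V/def2-TZVP, a move by -0.7 kcal/mol. In its class the 108 steps computed alike have a median move of -0.6 kcal/mol; between -1.8 kcal/mol and +0.3 kcal/mol fall eight of ten moves: this step lies inside that span. The steps scatter around the class's median move, -0.6 kcal/mol, by more than its size, so mind the allowance first; for a next step computed alike, put the ωB97M-V/def2-TZVP barrier at the B3LYP-D3(BJ)/def2-SVP barrier plus the class's median, allowance 1.2 kcal/mol: no fewer than eight of ten counted steps lay within the allowance. With nothing added this step's barriers at B3LYP-D3(BJ)/def2-SVP and at ωB97M-V/def2-TZVP lie 0.7 kcal/mol apart; the sum comes to 27.1 kcal/mol with the median, 0.1 kcal/mol away: within the allowance. This step is one of the 108 steps counted.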